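`Cc1ccc([C:5]2=[CH:2][CH2:6][O:9][C:3](=O)[CH2:8]2)cc1`

Start with what sits at the reacting atoms. C8 is a methylene group with the carbonyl carbon C3 on one side and C5 on the other, and C5 carries a para-tolyl group. C6 is a second methylene group, bonded to the ester oxygen O9 and to C2, a vinylic carbon with one hydrogen. C3 carries the carbonyl oxygen as well as O9.

The step as drawn is `Cc1ccc([C:5]2=[CH:2][CH2:6][O:9][C:3](=O)[CH2:8]2)cc1>>Cc1ccc([C:5]([CH:2]=[CH2:6])=[CH2:8])cc1.O=[C:3]=[O:9]`. The step drawn here, read from left to right, is a retro-hetero-Diels-Alder loss of carbon dioxide from a 3,6-dihydro-2-pyranone to a diene.

On the left stands one molecule, `Cc1ccc([C:5]2=[CH:2][CH2:6][O:9][C:3](=O)[CH2:8]2)cc1`, a six-membered cyclic ester with a carbon-carbon double bond in the ring. On the right stand two: the diene `[CH2:6]=[CH:2][C:5](=[CH2:8])c1ccc(C)cc1`, with the para-tolyl group on an inner carbon of the butadiene chain, and carbon dioxide, `O=[C:3]=[O:9]`. Two single bonds break, C8-C3 and C6-O9, and the ring opens at both. No two atoms that were apart become bonded; the new bonds on the product side are double bonds between neighbours. C3 leaves with its two oxygens, and O9-C3 rises to a double bond. C8-C5 rises to a double bond, and C2-C6 rises to a double bond. C5-C2, the ring double bond, drops to a single bond. C6 and C8 become the two methylene ends of the diene.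

Everything here is at B3LYP-D3(BJ)/def2-SVP in the gas phase, the geometries and harmonic frequencies too; both reaction energies are taken between the separate, relaxed molecules of the two sides, the reactant side's energy being taken off the product side's; in this class one molecule becomes two. This step has an electronic reaction energy of 4.5 kcal/mol; with zero-point energy it stands at 0.7 kcal/mol: a correction of -3.8 kcal/mol. Splitting one molecule into two turns some vibrations into free motion; each vibration holds zero-point energy even at absolute zero, and the product side carries less of that energy. Class aside, over 8,144 computed steps in which one molecule becomes two, none larger than 24 non-hydrogen atoms, -3.8 kcal/mol is the median correction, and from -5.0 kcal/mol to -2.4 kcal/mol lie four in five; so a step of no known class is estimated by its electronic reaction energy less 3.8 kcal/mol, with 1.4 kcal/mol as the margin. For the 492 steps counted in this class alone the correction has a median of -3.6 kcal/mol and spans -3.9 kcal/mol to -3.3 kcal/mol in four cases of five; the step told here stands inside that range. To estimate the reaction energy with zero-point energy of a further step of this class, take 3.6 kcal/mol off its electronic reaction energy and allow 0.3 kcal/mol, as far as that range reaches from the median; such a margin covers the correction alone and says nothing of how accurate either reaction energy is. For this step the coarser estimate, 0.7 kcal/mol, meets the computed value to the tenth. Worked with the class's median, 4.5 kcal/mol less 3.6 kcal/mol comes to 0.9 kcal/mol, 0.2 kcal/mol from the computed 0.7 kcal/mol, inside the class's margin of 0.3 kcal/mol; of the two the rule by the count of molecules lands nearer.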